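One bond forms and one breaks in `c1ccc([C@@H:4]([CH:1]=[CH2:9])[O:7][C:8]#[N:5])nc1>>c1ccc(/[CH:4]=[CH:1]\[CH2:9][N:5]=[C:8]=[O:7])nc1`. N5-C9 forms. O7-C4 breaks. The step drawn here, read from left to right, is a [3,3]-sigmatropic rearrangement of an allylic cyanate or thiocyanate to an isocyanate or isothiocyanate.

What is the reactant? It is `[CH2:9]=[CH:1][C@@H:4]([O:7][C:8]#[N:5])c1ccccn1`, an allylic cyanate that carries a pyridine ring. C4 is its stereocentre and bears four different groups: one hydrogen, the pyridine ring through the carbon next to the ring nitrogen, the vinyl group made of C1 and C9, and O7. O7 is bonded to C8, and C8 is bonded to N5 by a triple bond.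

Which atoms have to meet? N5 is the end of the cyanate chain and C9 is the methylene end of the vinyl group. The new bond joins these two ends, while the old link between C4 and O7 is lost.

What happens to the bonds between them? Four bonds change their order as drawn. C8-O7 rises to a double bond. C4-C1 rises to a double bond. N5-C8 drops to a double bond. C1-C9 drops to a single bond. No bond of the pyridine ring changes.

How are the reacting atoms arranged at the saddle point? They form a ring of six atoms: C4, C1, C9, N5, C8 and O7.

What is new in the product? It is `[O:7]=[C:8]=[N:5][CH2:9]/[CH:1]=[CH:4]\c1ccccn1`, an isomer of the reactant. C9 is now a methylene group that bears an isocyanate group, with N5 doubly bonded to C8 and C8 doubly bonded to O7. C4 bears one hydrogen and the pyridine ring, and it is a stereocentre no more. The new alkene is drawn cis, with the pyridine ring and C9 on the same side.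

Both barriers are electronic energies in the gas phase, counted from the reactant at its lowest located minimum, on geometries from B3LYP-D3(BJ)/def2-SVP. 11.7 kcal/mol at B3LYP-D3(BJ)/def2-SVP, 18.6 kcal/mol at ωB97M-V/def2-TZVP: this step's barrier moves by +6.9 kcal/mol between the two. That move has a median of +5.1 kcal/mol in its class (165 steps computed alike) and runs from +4.1 kcal/mol to +6.9 kcal/mol in eight of ten: this step lies at the upper edge of that span. In eight of ten or more of these steps the class's median, added to the barrier at B3LYP-D3(BJ)/def2-SVP, gave the barrier at ωB97M-V/def2-TZVP to within 1.8 kcal/mol: on a next step of the class computed alike allow for that much. Tried on this step: 16.8 kcal/mol expected, 18.6 kcal/mol found at ωB97M-V/def2-TZVP: off by 1.8 kcal/mol, inside the allowance.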